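`COc1cccc([C:1](=[O:5])[CH:2]=[C:9]=[O:3])c1.[CH2:6]=[O:8]>>COc1cccc([C:1]2=[CH:2][C:9](=[O:3])[O:8][CH2:6][O:5]2)c1`

`COc1cccc([C:1](=[O:5])[CH:2]=[C:9]=[O:3])c1.C[CH:6]=[O:8]>>COc1cccc([C:1]2=[CH:2][C:9](=[O:3])[O:8][C@H:6](C)[O:5]2)c1`

The two reactions shown share their class: either one, taken from left to right as drawn, is a [4+2] cycloaddition of an alpha-oxoketene with a carbonyl compound to a 1,3-dioxin-4-one.

Both reactions have the same molecule on the left-hand side, `COc1cccc([C:1](=[O:5])[CH:2]=[C:9]=[O:3])c1`. In it a meta-methoxyphenyl ring stands on the carbonyl carbon C1, C1 is bonded to O5 and to C2, and C2 is joined by a double bond to C9, the central carbon of the ketene, which bears O3. Its partner on the left-hand side is an aldehyde with the double bond C6-O8: `[CH2:6]=[O:8]` in the hydrogen member, `C[CH:6]=[O:8]` in the methyl member. The right-hand side of each reaction is one molecule, `COc1cccc([C:1]2=[CH:2][C:9](=[O:3])[O:8][CH2:6][O:5]2)c1` in the hydrogen member and `COc1cccc([C:1]2=[CH:2][C:9](=[O:3])[O:8][C@H:6](C)[O:5]2)c1` in the methyl member. Its new ring is six-membered and holds two oxygen atoms. That ring runs through C1, C2, C9, O8, C6 and O5 and closes back on C1. Two bonds form, O5-C6 and C9-O8, and neither reaction breaks a bond outright. O5-C1, C2-C9 and C6-O8 each drops to a single bond, and C1-C2 rises to a double bond. The one group that differs sits on C6: where the hydrogen member carries two hydrogen atoms on C6, the methyl member carries one hydrogen atom and a methyl group. C6 is itself an atom whose bonds change, so the methyl group stands directly on such an atom on both sides: on the left-hand side on the aldehyde carbon, on the right-hand side on the ring carbon between O5 and O8.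

Right-hand side less left-hand side, taken between the separate, relaxed molecules of the two sides: that is either member's reaction energy; at neither level is a structure relaxed again: reactants and products stand as optimised at B3LYP-D3(BJ)/def2-SVP; two reaction energies within 1.0 kcal/mol of each other are too close to call; otherwise the more negative one is named as the lower; neither the kind of energy nor the medium changes: each number is an electronic reaction energy in the gas phase. The hydrogen member's reaction energy at M06-2X/def2-TZVP amounts to -37.4 kcal/mol, the methyl member's to -34.7 kcal/mol, so that the hydrogen member lies 2.7 kcal/mol lower. At ωB97M-V/def2-TZVP the reaction energy of the hydrogen member is -34.6 kcal/mol and that of the methyl member -32.5 kcal/mol; the difference comes to 2.1 kcal/mol, and the lower value belongs to the hydrogen member. Subtracting the hydrogen member's reaction energy from the methyl member's gives the energy of a formal exchange: the methyl member's reaction forwards, the hydrogen member's backwards. The hydrogen member's reaction energy shifts by +2.8 kcal/mol between M06-2X/def2-TZVP and ωB97M-V/def2-TZVP; the methyl member's shifts by +2.2 kcal/mol; with its sign, the difference is +2.7 kcal/mol before and +2.1 kcal/mol after the change, 0.6 kcal/mol apart. From 470 reactions of this class 828 pairs were formed and counted: 0.3 kcal/mol is the median size of a difference's change, 1.9 kcal/mol that of a reaction energy's shift; in eight pairs out of ten the change is 0.5 kcal/mol or less; for the 571 pairs that can be ranked at M06-2X/def2-TZVP, the ranking at ωB97M-V/def2-TZVP is the same in 531, reversed in none and too close to call in 40; this pair is one of the pairs counted for the class. For one more pair from the class, the difference at M06-2X/def2-TZVP is kept as the estimate at ωB97M-V/def2-TZVP, with 0.5 kcal/mol either way covering eight cases out of ten; the lower member stays the lower in 531 of 571 pairs that can be ranked; a difference changes by 0.3 kcal/mol in the median, a reaction energy on its own shifts by 1.9 kcal/mol: at least twice as much; what is measured is the change of level, not the error of either level. Carried over unchanged, this pair's difference would be off by 0.6 kcal/mol, outside the 0.5 kcal/mol allowed; the ranking is the same both times: the hydrogen member lies lower at M06-2X/def2-TZVP and at ωB97M-V/def2-TZVP.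

How often such an estimate holds was counted on some computed cases of the class; for further cases it may hold less often.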